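`[CH3:3][OH:7].FC(F)(F)[C:8](C1OCCO1)=[O:4]`

Trust nothing that is not drawn. C8 bears O4 by a double bond, and beside it a trifluoromethyl group and a dioxolane ring, joined through the ring carbon that stands between the two ring oxygens. C3 bears H3 and O7, and O7 carries H7. Drawn in full, the reaction is `[CH3:3][OH:7].FC(F)(F)[C:8](C1OCCO1)=[O:4]>>[CH2:3]=[O:7].FC(F)(F)[C@H:8](C1OCCO1)[OH:4]`.

As drawn, from left to right, this step is an uncatalysed transfer of two hydrogens from an alcohol to a carbonyl group. H3-C8 forms and H7-O4 forms, while H3-C3 breaks and O7-H7 breaks. C3-O7 rises to a double bond and C8-O4 drops to a single bond.

From these structures one would expect the trifluoromethyl group and the ring oxygens to pull electrons away from C8. The forecaster reasoned that C8 would then take up H3 far more readily than an ordinary ketone. It also reasoned that the alcohol would part with H3 only at a cost. The barrier should stand above that of a typical proton transfer and below that of an unactivated ketone. H7 should move cheaply between two oxygens, so the forecaster expected H7-O4 to change before H3-C8. The forecaster pictured a path in two stages, with a proton transfer and then a hydride shift. The transition state was expected to be central.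

Test all of that. From here on, the level is B3LYP-D3(BJ)/def2-SVP in the gas phase and the energies are given in electronic energy, unless something else is named; a barrier is counted from the complex of the two partners. Also, the charges are IAO charges and the bond orders are of Wiberg's kind, in the IAO basis.

Where do H3 and H7 stand between their old and new partners? 23% into the stretch of the path in which the bonds change, the electronic energy at B3LYP-D3(BJ)/def2-SVP in the gas phase stands at 13.1 kcal/mol above the complex of the two partners; H3-C8 is 1.80 Å long (bond order 0.09), H7-O4 is 1.58 Å long (0.12), H3-C3 is 1.12 Å long (0.86), O7-H7 is 0.98 Å long (0.75).

Where does the transition state lie? The transition state comes at 55% of the stretch of the path in which the bonds change. The blind forecast that the transition state would be central holds: the four forming and breaking bonds have made 49% of their change in bond order at the transition state, on average: by that measure (under 40% early, over 60% late) it is central; where it lies on the way, in per cent of the stretch, is another measure.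

How high is it? The calculation gives a barrier of 29.7 kcal/mol in electronic energy above the complex of the two partners at ωB97M-V/def2-TZVP//B3LYP-D3(BJ)/def2-SVP in the gas phase. On the path itself it finds a barrier of 24.9 kcal/mol in electronic energy above the complex of the two partners at B3LYP-D3(BJ)/def2-SVP in the gas phase. The blind forecast of 33.0 kcal/mol for the barrier in electronic energy above the complex of the two partners at B3LYP-D3(BJ)/def2-SVP in the gas phase was 8.1 kcal/mol too high.

Do H3-C3 and O7-H7 go as a pair, or one after the other? Along the path H3-C3 and O7-H7 change together. And H3-C8 and H7-O4? H3-C8 reaches half of its change at 55% of the stretch of the path in which the bonds change, and H7-O4 reaches half of its change at 56% of that stretch. As to their sequence, the blind forecast that H7-O4 would change before H3-C8 along the path stays open: the calculation does not settle it.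

Does the path fall into separate parts? The forecast that the path would run in two stages does not hold: the path runs in one stage.

Past the transition state, how much is left of H3-C3 and O7-H7? 96% into the stretch of the path in which the bonds change, the electronic energy at B3LYP-D3(BJ)/def2-SVP in the gas phase stands at 8.5 kcal/mol above the complex of the two partners; H3-C8 is 1.11 Å long (bond order 0.84), H7-O4 is 0.98 Å long (0.75), H3-C3 is 1.77 Å long (0.08), O7-H7 is 1.63 Å long (0.11). At 96% of that stretch the path is not yet at its end: the energy there lies 14.0 kcal/mol above the minimum at the product end of the path. The computed step has a reaction energy in electronic energy between the minima at the two ends of the path at B3LYP-D3(BJ)/def2-SVP in the gas phase that comes to -5.5 kcal/mol.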